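Let us put the two molecules on the board, `[CH:4]#[C:3]C` and `N[CH2:5][CH2:2]N`. In `[CH:4]#[C:3]C`, C3 carries a methyl group and C4, at the end of the triple bond, carries a hydrogen. In `N[CH2:5][CH2:2]N`, C5 and C2 are neighbours, and each carries an amino group. Now we watch H5 and H2. H5 leaves C5 for C3, and H2 leaves C2 for C4. So two bonds form, C3-H5 and C4-H2, and two break, H5-C5 and H2-C2. C5-C2 rises to a double bond, and C3-C4 drops to a double bond. On the right of the arrow we write `C=CC` and `N/C=C/N`, the latter with an amino group on each end of its double bond.

We locate the saddle point of this step at B3LYP-D3(BJ)/def2-SVP in the gas phase, and there the reacting atoms form a ring of six atoms. The minima on both sides are optimised at that level too, and every other level we use is a single point on those geometries. How high is the barrier at each level? What is the reaction energy at each? And by how much does each single point differ from the geometry's own level?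

Energies are given in electronic energy at B3LYP-D3(BJ)/def2-SVP in the gas phase, unless something else is named, and a barrier is counted from the separated molecules. For the geometry's own level, the calculation gives a 41.0 kcal/mol barrier in electronic energy above the separated molecules at B3LYP-D3(BJ)/def2-SVP in the gas phase. Our next single point has a 45.9 kcal/mol barrier in electronic energy above the separated molecules at B3LYP/def2-SVP//B3LYP-D3(BJ)/def2-SVP in the gas phase. The last single point on our list comes out with a 51.5 kcal/mol barrier in electronic energy above the separated molecules at M06-2X/def2-TZVP//B3LYP-D3(BJ)/def2-SVP in the gas phase.

Now the two sides of the step. We begin with a reaction energy of -19.4 kcal/mol in electronic energy between the separate, relaxed molecules of the two sides at B3LYP-D3(BJ)/def2-SVP in the gas phase. The next entry on the board is a reaction energy of -19.5 kcal/mol in electronic energy between the separate, relaxed molecules of the two sides at B3LYP/def2-SVP//B3LYP-D3(BJ)/def2-SVP in the gas phase. The last entry is a reaction energy of -14.0 kcal/mol in electronic energy between the separate, relaxed molecules of the two sides at M06-2X/def2-TZVP//B3LYP-D3(BJ)/def2-SVP in the gas phase.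

That leaves the shifts in the barrier, taken in the same order. Going from B3LYP-D3(BJ)/def2-SVP to B3LYP/def2-SVP//B3LYP-D3(BJ)/def2-SVP, in electronic energy in the gas phase, raises the barrier, counted from the separated molecules, by 5.0 kcal/mol. Then, for the last single point, going from B3LYP-D3(BJ)/def2-SVP to M06-2X/def2-TZVP//B3LYP-D3(BJ)/def2-SVP, in electronic energy in the gas phase, raises the barrier, counted from the separated molecules, by 10.5 kcal/mol.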